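We start with the bonds that change in `[CH:3]#[CH:2].C1CCC([S:4][OH:7])C1>>C1CCC([S@@:4]([CH:2]=[CH2:3])=[O:7])C1`: C2-S4 forms, C3-H7 forms and O7-H7 breaks. As drawn, from left to right, this step is a syn addition of a sulfenic acid to an alkyne over five centres, giving the vinyl sulfoxide. Partner A is `[CH:3]#[CH:2]`, which bears C2 and C3, and partner B is `[OH:7][S:4]C1CCCC1`, which bears S4, O7 and H7.

Let us read the drawing atom by atom. On the left of the board, S4 carries a ring of five carbons, O7 and H7 in a chain: ring, sulfur, oxygen, hydrogen. C2 and C3 carry hydrogens and nothing else. In the product, S4 holds the ring, O7 and C2, and the former H7 stands on C3. C3-C2 is drawn triple on the left and double on the right, and S4-O7 single on the left and double on the right.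

That leaves us several open questions. Do these changes run through one passage, or does the path pause on the way? How long are the three bonds at the saddle point, and how far has each come? Where does charge go? What does it cost to bend each partner, and how high is the climb?

Take the path. The path has a single stage, and its saddle point has a single imaginary frequency of 665i cm-1. The optimised structure there has lengths of 1.50 Å for C3-H7 and 2.34 Å for C2-S4 and 1.13 Å for O7-H7 at the transition state. At the ends of the path we can set beside these O7-H7 at 0.98 Å at the reactant end of the path, C3-H7 at 1.10 Å at the product end of the path and C2-S4 at 1.81 Å.

Now for how far each bond has come. Bond orders are Wiberg bond orders in the IAO basis and charges are IAO charges, at B3LYP-D3(BJ)/def2-SVP. C3-H7 stands at 34% of its change in bond order at the transition state, and O7-H7 stands at 34% of its change in bond order. O7-H7 and C3-H7 are about equally far along at the transition state. For the new carbon-sulfur bond, C2-S4 stands at 46% of its change in bond order at the transition state. The three forming and breaking bonds have made 38% of their change in bond order on average, and this is an early transition state.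

Where does the charge go? The calculation places a charge of 0.30 e on S4 at the reactant end of the path and then a charge of 0.60 e on S4 at the transition state. On the carbon that receives the hydrogen we find a charge of -0.20 e on C3 at the reactant end of the path and then a charge of -0.34 e on C3 at the transition state.

How high is the climb? Unless something else is named, an energy here is an electronic energy at ωB97M-V/def2-TZVP on geometries from B3LYP-D3(BJ)/def2-SVP in the gas phase and a barrier is counted from the separated molecules. The calculation arrives at a 13.1 kcal/mol barrier in electronic energy above the separated molecules at ωB97M-V/def2-TZVP//B3LYP-D3(BJ)/def2-SVP in the gas phase.

What does it cost to bend each partner into shape? The electronic distortion energy of partner A at B3LYP-D3(BJ)/def2-SVP in the gas phase, 17.9 kcal/mol, is larger than that of partner B, 14.9 kcal/mol. Next we bring in the contact between them: the 17.9 kcal/mol of electronic energy to distort partner A, the 14.9 kcal/mol of electronic energy to distort partner B and the electronic interaction energy of -25.5 kcal/mol between them add up to the barrier of 7.3 kcal/mol in electronic energy above the separated molecules at B3LYP-D3(BJ)/def2-SVP in the gas phase.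

And where does the step end? Its close comes with a -33.4 kcal/mol reaction energy in electronic energy between the separate, relaxed molecules of the two sides at ωB97M-V/def2-TZVP//B3LYP-D3(BJ)/def2-SVP in the gas phase.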